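`FC(F)[C:8]#[N+:4][S-:6].FC(F)(F)Oc1ccc([C:3]#[N:5])cc1`

A difluoromethyl group sits on C8, and a benzene ring sits on C3, with a trifluoromethoxy group para to C3, in `FC(F)[C:8]#[N+:4][S-:6].FC(F)(F)Oc1ccc([C:3]#[N:5])cc1>>FC(F)[c:8]1[n:4][s:6][c:3](-c2ccc(OC(F)(F)F)cc2)[n:5]1`. The step drawn here, read from left to right, is a 1,3-dipolar cycloaddition of a nitrile sulfide to a nitrile.

What is each molecule? One is the nitrile sulfide `FC(F)[C:8]#[N+:4][S-:6]`, a chain of C8, N4 and S6. C8 is triple-bonded to N4, which carries a formal positive charge, and S6 at the end of the chain carries a formal negative charge. C8 bears the difluoromethyl group, whose carbon holds one hydrogen and two fluorines. The other molecule is the nitrile `[N:5]#[C:3]c1ccc(OC(F)(F)F)cc1`, with C3 triple-bonded to N5. It carries no formal charges, and its oxygen joins the trifluoromethyl group to the benzene ring.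

Which bonds are made? Two bonds form, and each joins one molecule to the other. C8-N5 forms between the carbon end of the nitrile sulfide and the nitrogen of the nitrile. S6-C3 forms between the sulfur end of the nitrile sulfide and the carbon of the nitrile.

What becomes of the two triple bonds? C8-N4 and N5-C3 are both drawn triple in the reactants, and neither stays triple in the product. Both are ring bonds there.

What is new in the product? `FC(F)[c:8]1[n:4][s:6][c:3](-c2ccc(OC(F)(F)F)cc2)[n:5]1` holds a five-membered ring that runs through C8, N4, S6, C3 and N5. The formal charges on N4 and S6 are gone. C8 now bears the difluoromethyl group as a ring substituent, and C3 bears the benzene ring in the same way.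

Geometries from B3LYP-D3(BJ)/def2-SVP; on them electronic energies in the gas phase, barriers from the separated molecules. This step's barrier reads 8.4 kcal/mol at B3LYP/def2-SVP and 2.1 kcal/mol at B3LYP-D3(BJ)/def2-SVP, a move by -6.3 kcal/mol. That move has a median of -6.5 kcal/mol in its class (30 steps computed alike) and runs from -7.0 kcal/mol to -5.8 kcal/mol in eight of ten: this step lies inside that span. The barrier at B3LYP/def2-SVP with the class's median added came within 0.7 kcal/mol of the barrier at B3LYP-D3(BJ)/def2-SVP in eight of ten or more of these steps: allow for as much on a next step of the class. For this step too the sum came within the allowance: 1.9 kcal/mol, 0.2 kcal/mol from its barrier at B3LYP-D3(BJ)/def2-SVP; without the median added the miss is 6.3 kcal/mol; this step is one of the 30 steps counted.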